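`C[C:5](=[O:9])[SiH2:1]c1ccncc1`

A sceptic starts with what is drawn. The carbonyl carbon C5 carries a methyl group, a double bond to O9 and a single bond to silicon, Si1. Si1 in turn holds two hydrogens and a pyridine ring, joined through the ring carbon opposite the nitrogen. The whole change is this: `C[C:5](=[O:9])[SiH2:1]c1ccncc1>>C[C:5][O:9][SiH2:1]c1ccncc1`. The step drawn here, read from left to right, is a 1,2-shift of silicon from carbon to oxygen in an acylsilane.

Comparing the two sides, Si1-O9 forms and Si1-C5 breaks. C5-O9 drops to a single bond. On the right, C5 has just two neighbours, the methyl carbon and O9. That much the drawing settles, and the rest is a matter of numbers. How high does the saddle point between these two structures stand? When someone quotes "the barrier", which quantity is meant, and does the figure move from one kind of energy to the next? And where does the step end, measured from where it began?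

Before any figure can mean anything, its terms have to be fixed: what follows is electronic energy at ωB97M-V/def2-TZVP on geometries from B3LYP-D3(BJ)/def2-SVP in the gas phase wherever nothing else is named, with each barrier counted from the reactant at its lowest located minimum. On those terms the saddle point stands at a barrier of 27.1 kcal/mol in electronic energy above the reactant at its lowest located minimum at ωB97M-V/def2-TZVP//B3LYP-D3(BJ)/def2-SVP in the gas phase.

The first term to ask about is vibration. Zero-point energy is the energy of vibration that a molecule keeps even in its lowest vibrational level. With that term included, the calculation arrives at a barrier of 26.4 kcal/mol in electronic energy with zero-point energy above the reactant at its lowest located minimum at ωB97M-V/def2-TZVP//B3LYP-D3(BJ)/def2-SVP in the gas phase. Does the cheaper geometry method tell the same story about this term? Going from electronic energy to electronic energy with zero-point energy at B3LYP-D3(BJ)/def2-SVP in the gas phase moves the barrier, counted from the reactant at its lowest located minimum, by 0.7 kcal/mol, which counts as about the same.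

Enthalpy has to be checked separately. Its figure comes out as a barrier of 26.0 kcal/mol in enthalpy above the reactant at its lowest located minimum at ωB97M-V/def2-TZVP//B3LYP-D3(BJ)/def2-SVP in the gas phase. The geometry method gives a figure of its own for this term: going from electronic energy to enthalpy at B3LYP-D3(BJ)/def2-SVP in the gas phase lowers the barrier, counted from the reactant at its lowest located minimum, by 1.1 kcal/mol.

What of free energy? The calculation places the saddle point at a barrier of 27.0 kcal/mol in free energy (harmonic, 1 atm) above the reactant at its lowest located minimum at ωB97M-V/def2-TZVP//B3LYP-D3(BJ)/def2-SVP in the gas phase. The low modes are the next thing to question. Treating them differently gives a barrier of 26.8 kcal/mol in free energy (low modes after Grimme, 1 atm) above the reactant at its lowest located minimum at ωB97M-V/def2-TZVP//B3LYP-D3(BJ)/def2-SVP in the gas phase.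

The last open term is the standard state. Changing it gives a barrier of 27.0 kcal/mol in free energy (harmonic, 1 M) above the reactant at its lowest located minimum at ωB97M-V/def2-TZVP//B3LYP-D3(BJ)/def2-SVP in the gas phase. With the low-mode treatment in place as well, the saddle point stands at a barrier of 26.8 kcal/mol in free energy (low modes after Grimme, 1 M) above the reactant at its lowest located minimum at ωB97M-V/def2-TZVP//B3LYP-D3(BJ)/def2-SVP in the gas phase.

Only the end of the path remains to be asked about. The geometry method assigns a reaction energy of 33.1 kcal/mol in electronic energy between the minima at the two ends of the path at B3LYP-D3(BJ)/def2-SVP in the gas phase. The step carries a reaction energy of 26.3 kcal/mol in electronic energy between the minima at the two ends of the path at ωB97M-V/def2-TZVP//B3LYP-D3(BJ)/def2-SVP in the gas phase.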